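Describe the course and the barrier of the step `CCC[Si:3](C)(C)[N:1](C)[C:2](C)=[O:7]>>CCC[Si:3](C)(C)[O:7]/[C:2](C)=[N:1]/C`.

On the left of the drawing, Si3 carries two methyl groups and a propyl group, and it is bonded to N1. N1 also carries a methyl group and is bonded to C2. C2 carries a methyl group and is double-bonded to O7. On the right of the drawing, Si3 sits on O7, while N1 and C2 each keep their methyl group. Si3-O7 forms and Si3-N1 breaks; N1-C2 rises to a double bond and C2-O7 drops to a single bond.

As drawn, from left to right, this step is a 1,3-shift of a silyl group from nitrogen to oxygen.

The forecaster reasoned that silicon would readily expand its coordination. It reasoned that Si3 would bind O7 while still attached to N1. Si3-O7 should therefore change before Si3-N1. The forecaster expected one stage with a single transition state and no intermediate. The forecaster pictured Si3 bridging N1 and O7 in a cyclic arrangement. The forecaster judged that this ring and the breaking of a fairly strong silicon-nitrogen bond would set the barrier. The forecaster assumed that the affinity of silicon for oxygen would lower it. The forecaster reasoned that the transition state would lie near the middle of the path, since the product should be the more stable end.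

For the energies below, unless something else is named, an energy here is an electronic energy at B3LYP-D3(BJ)/def2-SVP in the gas phase, and a barrier is counted from the minimum at the reactant end of the path. The bond orders are of Wiberg's kind, in the IAO basis.

Where does the transition state lie? The transition state lies at 43% of the stretch of the path in which the bonds change. For Si3 and its two neighbours O7 and N1, 43% into the stretch of the path in which the bonds change, the electronic energy at B3LYP-D3(BJ)/def2-SVP in the gas phase stands at 17.2 kcal/mol above the minimum at the reactant end of the path; Si3-O7 is 2.01 Å long (bond order 0.40), Si3-N1 is 2.03 Å long (0.47). The blind forecast that the transition state would be central holds: the two forming and breaking bonds have made 48% of their change in bond order at the transition state, on average: by that measure (under 40% early, over 60% late) it is central; where it lies on the way, in per cent of the stretch, is another measure.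

How high is this point? The calculation finds a barrier in electronic energy above the minimum at the reactant end of the path at ωB97M-V/def2-TZVP//B3LYP-D3(BJ)/def2-SVP in the gas phase that comes to 15.2 kcal/mol. Beside it stands a barrier in electronic energy above the minimum at the reactant end of the path at B3LYP-D3(BJ)/def2-SVP in the gas phase that comes to 17.2 kcal/mol. The blind forecast of 24.0 kcal/mol for the barrier in electronic energy above the minimum at the reactant end of the path at B3LYP-D3(BJ)/def2-SVP in the gas phase was 6.8 kcal/mol too high.

Do Si3-O7 and Si3-N1 change together or one after the other? Si3-O7 reaches half of its change at 40% of the stretch of the path in which the bonds change, and Si3-N1 reaches half of its change at 50% of that stretch. The blind forecast that Si3-O7 would change before Si3-N1 along the path has the numbers leaning in its favour: they put Si3-O7 ahead, though not by enough on every measure for a firm call.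

Next, with the same two bonds of Si3 in view, 75% into the stretch of the path in which the bonds change, the electronic energy at B3LYP-D3(BJ)/def2-SVP in the gas phase stands at 12.0 kcal/mol above the minimum at the reactant end of the path; Si3-O7 is 1.80 Å long (bond order 0.62), Si3-N1 is 2.36 Å long (0.19).

At 75% of that stretch the path is not yet at its end: the energy there lies 8.2 kcal/mol above the minimum at the product end of the path. The calculation gives a reaction energy of 3.8 kcal/mol in electronic energy between the minima at the two ends of the path at B3LYP-D3(BJ)/def2-SVP in the gas phase. The forecaster's guess that the product would be the more stable end does not hold at this level. The blind forecast that the path would run in one stage holds: the path runs in one stage.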